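`CC(=O)/[CH:7]=[N+:1](/C)[O-:3].COC(=O)CC[C:4]#[CH:5]>>COC(=O)CC[C:4]1=[CH:5][C@H:7](C(C)=O)[N:1](C)[O:3]1`

`CC(=O)/[CH:7]=[N+:1](/C)[O-:3].c1cncc(C[C:4]#[CH:5])c1>>CC(=O)[C@H:7]1[N:1](C)[O:3][C:4](Cc2cccnc2)=[CH:5]1`

One class holds both reactions shown: taken from left to right as drawn, either one is a 1,3-dipolar cycloaddition of a nitrone to an alkyne.

One change separates the two: the (methoxycarbonyl)methyl member has a (methoxycarbonyl)methyl group where the 3-pyridyl member has a 3-pyridyl group, each bound to the methylene carbon on C4 of the alkyne. Left-hand side, both members: two separate molecules. One is the nitrone, the same in both. C7 is double-bonded to N1 and carries an acetyl group; N1 carries a methyl group and O3, with a formal plus charge on N1 and a formal minus charge on O3. The other molecule is a terminal alkyne, C4 triple-bonded to C5, with a hydrogen on C5 and the methylene on C4. Right-hand side, both members: one molecule with a ring of five atoms, running O3, N1, C7, C5, C4, and no formal charges. New bonds: C7-C5 forms and O3-C4 forms. C7-N1 drops to a single bond. C5-C4, triple on the left-hand side, is a double bond in the ring on the right-hand side. As drawn, no bond is lost outright. Now the changed group. On the left-hand side, the methylene carbon stands between it and C4, and the group itself is on no atom whose bonds change. On the right-hand side, that methylene hangs on ring atom C4, with the group one atom further off, outside the ring.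

Which member has the lower, that is the more negative, reaction energy is said only for differences above 1.0 kcal/mol; gas phase and electronic energy are common to the four reaction energies; one definition serves both members: right-hand side less left-hand side, taken between the separate, relaxed molecules of the two sides; the four numbers rest on the structures optimised at B3LYP-D3(BJ)/def2-SVP.

At M06-2X/def2-TZVP, -48.8 kcal/mol is computed as the reaction energy of the (methoxycarbonyl)methyl member, -50.0 kcal/mol as that of the 3-pyridyl member; the difference comes to 1.2 kcal/mol, and the lower value belongs to the 3-pyridyl member.

For the reaction energy at ωB97M-V/def2-TZVP the calculation returns -52.5 kcal/mol for the (methoxycarbonyl)methyl member and -53.2 kcal/mol for the 3-pyridyl member; neither is named as the lower, since 0.7 kcal/mol is too close to call.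

On paper, the 3-pyridyl member's reaction forwards and the (methoxycarbonyl)methyl member's backwards add up to an exchange, whose energy is the 3-pyridyl member's reaction energy less the (methoxycarbonyl)methyl member's.

Putting ωB97M-V/def2-TZVP in place of M06-2X/def2-TZVP shifts the (methoxycarbonyl)methyl member's reaction energy by -3.7 kcal/mol and the 3-pyridyl member's by -3.2 kcal/mol; with its sign, the difference is -1.2 kcal/mol before and -0.7 kcal/mol after the change, 0.5 kcal/mol apart.

Within the class (474 counted pairs from 451 reactions), the median shift of a reaction energy is 2.8 kcal/mol in size, the median change of a difference 0.3 kcal/mol; eight in ten differences change by 0.6 kcal/mol or less; a lower member can be named at M06-2X/def2-TZVP in 319 pairs: at ωB97M-V/def2-TZVP the same member is lower in 298, the other in none, and the call is too close in 21; this pair was itself counted for the class.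

Looking ahead to the next pair of this class, the difference at ωB97M-V/def2-TZVP can be put equal to the one at M06-2X/def2-TZVP, a rule that is off by 0.6 kcal/mol or less eight times out of ten; in 298 of the 319 ranked pairs the lower member stays the same; for a single reaction energy the median shift is 2.8 kcal/mol: at least twice a difference's 0.3 kcal/mol; the 0.6 kcal/mol reflects how the differences scatter, not how accurate either level is.

Carried over unchanged, this pair's difference would be off by 0.5 kcal/mol, within the 0.6 kcal/mol allowed; at M06-2X/def2-TZVP the lower reaction energy belongs to the 3-pyridyl member; at ωB97M-V/def2-TZVP the call is too close.

How often such an estimate holds was counted on some computed cases of the class; for further cases it may hold less often.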